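On seeing `[CH2:7]=[CH:4][C:10](C)([O:2][c:5]1c(cc([C@]2(c3ccccc3)C(Nc3c2cccc3)=O)[c:6]([cH:1]1)NS(=O)(=O)c1ccc(Oc2ccccc2)cc1)C)C>>c1cc(Oc2ccc(cc2)S(=O)(N[C:6]2[C@H:1]([C:5](=[O:2])C(=CC=2[C@]2(c3c(NC2=O)cccc3)c2ccccc2)C)[CH2:7][CH:4]=[C:10](C)C)=O)ccc1`, the forecaster thought that C10 was the carbon to watch, with its two methyl groups and its vinyl group.

Read left to right, the step is the Claisen rearrangement of an allyl aryl ether.

In the reactant, O2 joins the ring carbon C5 to C10, and C10 carries the vinyl group made of C4 and C7. The ring carbon C1 bears a hydrogen and lies between C5 and C6, and C6 carries the sulfonamide nitrogen. C7-C1 forms and C10-O2 breaks. In the product, C1 bears a hydrogen and the chain of C7, C4 and C10, while O2-C5 and C4-C10 are double bonds and C7-C4 is a single bond.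

The forecaster expected the ring to give up its benzene character, and that loss should make the barrier costly. The forecaster argued that a tertiary C10 would weaken its bond to oxygen, since positive charge at C10 should be stabilised in an allyl-cation-like fragment. The transition state was expected to be dissociative and polar, like an aryloxide paired with a dimethylallyl cation. The forecaster reasoned that this polar character would lower the barrier. It also reasoned that the lone pair of the sulfonamide nitrogen would push electron density onto C1 and help C7 attach there, though the sulfonyl group should temper that push. The forecaster concluded that the barrier would come out below that of a plain allyl aryl ether. The forecaster expected C10-O2 to be stretched at the transition state, because of the tertiary centre. It expected C7-C1 to be the longer of the two bonds there, since it pictured an early, dissociative shift.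

Now the calculation. Behind both energies and geometries stands a neural network potential named OrbMol v2. For everything below, the zero is the minimum on the reactant side, with gas-phase electronic energy.

How high is this step? The calculation arrives at a barrier that comes to 35.2 kcal/mol. The blind forecast of 29.0 kcal/mol for the barrier was 6.2 kcal/mol too low. The same step carries a reaction energy that comes to 7.4 kcal/mol between the minima at either end. The path was traced from a single initial conformer.

Next, the bonds of the six atoms taking part. The bond orders are Wiberg's, taken from GFN2-xTB. Around the ring stand a C5-C1 bond order of 1.19 at the transition state and a C1-C6 bond order of 1.25. The oxygen on the ring shows an O2-C5 bond order of 1.45. The chain has a C4-C10 bond order of 1.42 and a C7-C4 bond order of 1.49.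

That leaves the two bonds drawn as changing, beginning with the one that breaks. The calculation assigns it a C10-O2 bond order of 0.24. In length, this bond shows C10-O2 at 1.45 Å at the start of the path and C10-O2 at 2.18 Å in the transition state. The guess of 2.35 Å for C10-O2 came out 0.17 Å too long.

Last comes the carbon-carbon bond that forms. The optimised saddle point gives it a C7-C1 bond order of 0.32. In length, this bond shows C7-C1 at 1.57 Å at the path's product end and C7-C1 at 2.20 Å at the transition state. The forecast of 2.55 Å for C7-C1 came out 0.35 Å too long. The potential aims to copy ωB97M-V in def2-TZVPD. A fit to DFT on steps of this kind lowered the energy of the saddle point by three tenths of a kcal/mol.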